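The question is this: for the step `CC(C)(C)[C:9]#[N+:2][CH2-:6].C/[CH:5]=[CH:4]\C=O>>CC(C)(C)[C:9]1=[N:2][CH2:6][C@@H:5](C)[C@H:4]1C=O`, which bonds change, where does the transition state lie, how high does it stand, and how do the new bonds measure along the path?

Two bonds have to be made, C9-C4 and C6-C5, and none has to be broken. C4-C5 drops to a single bond, and C9-N2 drops from a triple to a double bond. C6-C5 joins the methylene end to the carbon with the methyl group, and C9-C4 joins the carbon with the tert-butyl group to the carbon with the aldehyde group.

In the left-hand reactant, the atoms C9, N2 and C6 form a chain. C9 carries the tert-butyl group, N2 bears the formal positive charge, and C6, a methylene end, bears the formal negative charge. In the right-hand reactant, C4 carries the aldehyde group and C5 the methyl group, with a double bond between them.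

The product holds a five-membered ring. Read round the ring, its atoms are C9, N2, C6, C5 and C4. Neither N2 nor C6 carries a formal charge in the drawn product. The tert-butyl group stays on C9, the methyl group on C5 and the aldehyde group on C4.

The step drawn here, read from left to right, is a 1,3-dipolar cycloaddition of a nitrile ylide to an alkene.

The transition state on this path is s-trans: the non-reacting carbonyl group on C4 has its oxygen on the side of its bond to C4 away from the double bond C4-C5. Along the path the bonds change in one stage.

Here the level is B3LYP-D3(BJ)/def2-SVP in the gas phase, energies are told in electronic energy and a barrier is measured from the complex of the two partners, save where something else is named. The bond orders are of Wiberg's kind, in the IAO basis.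

Where does the transition state lie? The transition state comes at 31% of the stretch of the path in which the bonds change.

How far have the two new bonds come there? Early or late is judged here by the bond orders: on average the two forming bonds have come 20% of their way at the transition state (early under 40%, late over 60%), which makes it early; the place on the way, in per cent of the stretch, is a second measure.

How high does it stand? The calculation finds a barrier that comes to 4.1 kcal/mol above the complex of the two partners, in electronic energy at B3LYP-D3(BJ)/def2-SVP in the gas phase. Beside it stands a barrier that comes to 5.7 kcal/mol above the complex of the two partners, in electronic energy at ωB97M-V/def2-TZVP//B3LYP-D3(BJ)/def2-SVP in the gas phase.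

What do the distances C9-C4 and C6-C5 show next on the path? Once 49% of the stretch of the path in which the bonds change lies behind, the electronic energy at B3LYP-D3(BJ)/def2-SVP in the gas phase has come to 0.4 kcal/mol below the complex of the two partners; C9-C4 measures 2.45 Å (bond order 0.29), C6-C5 measures 2.06 Å (0.57).

Then look again at C6-C5 and C9-C4. Once 100% of that stretch lies behind, the energy has come to -46.1 kcal/mol; C9-C4 measures 1.72 Å (bond order 0.86), C6-C5 measures 1.56 Å (0.96).

At 100% of that stretch the path is not yet at its end: the energy there lies 10.7 kcal/mol above the minimum at the product end of the path. The step carries a reaction energy of -56.8 kcal/mol between the minima at the two ends of the path, in electronic energy at B3LYP-D3(BJ)/def2-SVP in the gas phase. This step's reaction energy is better taken from ωB97M-V/def2-TZVP, which on the same geometries gives -66.6 kcal/mol.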